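`C[S@:7](=O)[O:1][CH2:2][C:3]#[C:5]C1CCCC1`

Let us begin with the ring of five atoms in which the bonds change, S7, O1, C2, C3 and C5, and write the step out in full: `C[S@:7](=O)[O:1][CH2:2][C:3]#[C:5]C1CCCC1>>C[S@:7](=O)(=[O:1])[C:5](C1CCCC1)=[C:3]=[CH2:2]`. On the left, O1 links S7 to C2, and the triple bond lies between C3 and C5. On the right, O1 is bound to S7 alone. S7 keeps its methyl group and its other oxygen on both sides, and C5 keeps the cyclopentyl ring. Going round the ring, C5-S7 forms and C2-O1 breaks. C3-C2 rises to a double bond, O1-S7 rises to a double bond, and C5-C3 goes from a triple to a double bond. The step drawn here, read from left to right, is a [2,3] rearrangement of a propargyl sulfinate to an allenyl sulfone.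

Now, which number do we call the barrier of this one saddle point? Where does the count start? How far does a new level on the same geometries move it? What does a continuum around the molecule do to it? We need a convention before we write anything down. Energies are given in electronic energy at ωB97M-V/def2-TZVP//B3LYP-D3(BJ)/def2-SVP in the gas phase, unless something else is named, and a barrier is counted from the reactant at its lowest located minimum. On that footing, the saddle point carries a barrier of 33.5 kcal/mol above the reactant at its lowest located minimum, in electronic energy at ωB97M-V/def2-TZVP//B3LYP-D3(BJ)/def2-SVP in the gas phase.

The minimum at the reactant end of the path is a starting point of its own. Counted from there, the same saddle point carries a barrier of 33.5 kcal/mol above the minimum at the reactant end of the path, in electronic energy at ωB97M-V/def2-TZVP//B3LYP-D3(BJ)/def2-SVP in the gas phase.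

Next we keep the structures and change the level. One set of structures, the saddle point and the minima on both sides as optimised at B3LYP-D3(BJ)/def2-SVP, gives a barrier in electronic energy above the reactant at its lowest located minimum in the gas phase of 33.6 kcal/mol at B3LYP-D3(BJ)/def2-SVP, 34.5 kcal/mol at PBE0-D3(BJ)/def2-SVP, 28.0 kcal/mol at PBE0-D3(BJ)/def2-TZVP, 32.4 kcal/mol at ωB97X-D/def2-TZVP and 33.5 kcal/mol at ωB97M-V/def2-TZVP. What does each shift come to against the geometry's own level? To start with, set against B3LYP-D3(BJ)/def2-SVP, PBE0-D3(BJ)/def2-SVP//B3LYP-D3(BJ)/def2-SVP moves the barrier, counted from the reactant at its lowest located minimum, by 0.9 kcal/mol, which counts as about the same, both in electronic energy in the gas phase. Next on the board, set against B3LYP-D3(BJ)/def2-SVP, PBE0-D3(BJ)/def2-TZVP//B3LYP-D3(BJ)/def2-SVP lowers the barrier, counted from the reactant at its lowest located minimum, by 5.6 kcal/mol, both in electronic energy in the gas phase. Beside these, set against B3LYP-D3(BJ)/def2-SVP, ωB97X-D/def2-TZVP//B3LYP-D3(BJ)/def2-SVP lowers the barrier, counted from the reactant at its lowest located minimum, by 1.2 kcal/mol, both in electronic energy in the gas phase.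

The surroundings come at the end of our list, with two solvents and two continuum models for each. We take the polar one up with its pair of models. Here, going from the gas phase to a conductor-like polarizable continuum model of acetonitrile at B3LYP-D3(BJ)/def2-SVP, in electronic energy, lowers the barrier, counted from the reactant at its lowest located minimum, by 1.8 kcal/mol. With the second model, going from the gas phase to the SMD (solvation model based on density) continuum model of acetonitrile at B3LYP-D3(BJ)/def2-SVP, in electronic energy, lowers the barrier, counted from the reactant at its lowest located minimum, by 1.3 kcal/mol. Turning to the other solvent, going from the gas phase to a conductor-like polarizable continuum model of toluene at B3LYP-D3(BJ)/def2-SVP, in electronic energy, moves the barrier, counted from the reactant at its lowest located minimum, by 1.0 kcal/mol, which counts as about the same. Its second model completes the set: going from the gas phase to the SMD (solvation model based on density) continuum model of toluene at B3LYP-D3(BJ)/def2-SVP, in electronic energy, moves the barrier, counted from the reactant at its lowest located minimum, by 0.4 kcal/mol, which counts as about the same.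

Where does the step lead, once the sulfone stands at the far end? The path shows a reaction energy of 1.2 kcal/mol between the minima at the two ends of the path, in electronic energy at B3LYP-D3(BJ)/def2-SVP in the gas phase. It also shows a reaction energy of -11.1 kcal/mol between the minima at the two ends of the path, in electronic energy at ωB97M-V/def2-TZVP//B3LYP-D3(BJ)/def2-SVP in the gas phase.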